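`C[C:5](C)=[CH:8]/[CH:6]=[CH:3]/O`

Which groups sit on the reacting atoms? Two methyl groups stand on C5 at one end of the diene unit, a hydroxyl group and a hydrogen stand on C3 at the other end, and C8 and C6 between them carry one hydrogen each: `C[C:5](C)=[CH:8]/[CH:6]=[CH:3]/O>>C[C:5]1(C)[CH:8]=[CH:6][CH:3]1O`. What changes in this step is this: a carbon-carbon bond forms, a carbon-carbon single bond becomes a double bond and two carbon-carbon double bonds become single bonds; the class of this step holds steps that start from one molecule, taken from a public data set and computed anew, that share one pattern of such changes with it. The class takes in which changing bonds share an atom and leaves out all else in a structure; in size the members go up to 10 non-hydrogen atoms.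

What is the starting molecule? It is an open-chain conjugated diene and also an enol. Four carbons in a row take part, C5, C8, C6 and C3, with double bonds C5-C8 and C3-C6 linked by the single bond C8-C6. The hydroxyl group stands directly on the doubly bonded C3. Which atoms join? The two ends of the diene unit do: C5-C3 forms. C5-C8 drops to a single bond, C3-C6 drops to a single bond, and C8-C6 rises to a double bond. The product is a cyclobutene, a ring of four carbons with C8-C6 as its one double bond. In that ring C5 is a saturated carbon bearing its two methyl groups, and C3 is a saturated carbon bearing its hydroxyl group and hydrogen, which makes the product a secondary alcohol.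

The geometries come from B3LYP-D3(BJ)/def2-SVP; the barriers, electronic energies in the gas phase, count from the minimum at the reactant end of the path. The barrier of this step: 41.2 kcal/mol at B3LYP/def2-SVP; 40.0 kcal/mol at B3LYP-D3(BJ)/def2-SVP; the move, -1.2 kcal/mol. Its class, 388 steps computed alike, has a median of -0.5 kcal/mol for that change, with eight of ten from -1.2 kcal/mol to +0.1 kcal/mol: this step lies at the lower edge of that span. A small median move, -0.5 kcal/mol: the allowance is what to mind; for a next step of this class computed alike, add the class's median to its barrier at B3LYP/def2-SVP and allow 0.7 kcal/mol either way for the barrier at B3LYP-D3(BJ)/def2-SVP: eight of ten or more of the counted steps lay inside. Taken as it is, this step's barrier at B3LYP/def2-SVP misses the one at B3LYP-D3(BJ)/def2-SVP by 1.2 kcal/mol; the class's median added gives a sum of 40.7 kcal/mol, 0.7 kcal/mol away: within the allowance. This step belongs to the 388 steps counted.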